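Let us begin at the reactant end of the path, with the two partners in front of you. Here is the step as drawn: `CC(=O)/[CH:9]=[N+:4](\C)[CH2-:2].C[CH:1]=[CH2:5]>>CC(=O)[C@H:9]1[N:4](C)[CH2:2][C@H:1](C)[CH2:5]1`. The step drawn here, read from left to right, is a 1,3-dipolar cycloaddition of an azomethine ylide to an alkene.

Take the left-hand partner, `[CH2-:2]/[N+:4](C)=[CH:9]/C(C)=O`, atom by atom. C9 carries an acetyl group and one hydrogen, and it is joined to N4. N4 bears a methyl group and the formal positive charge. C2 is a methylene end joined to N4, and it bears the formal negative charge. You are looking at a chain of three atoms, C9, N4 and C2, with a carbon at each end.

What about the other partner? The alkene, `[CH2:5]=[CH:1]C`, is propene. C1 carries the methyl group, C5 is the terminal methylene, and the two share the double bond.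

Now read the right-hand side, `CC(=O)[C@@H:9]1[CH2:5][C@@H:1](C)[CH2:2][N:4]1C`. The product is a ring of five atoms, four carbons and one nitrogen. Walk round it from C9 through N4, C2, C1 and C5 and back to C9. The acetyl group is still on C9, and the two methyl groups are still on N4 and C1. N4 carries no formal charge any more.

Which atom meets which? C9 is bonded to C5, and C2 is bonded to C1. Those are the two new bonds, C9-C5 and C2-C1. C5-C1 drops to a single bond, and so does C9-N4. The transition state on this path has the exo shape, with the acetyl carbonyl group s-cis to the reacting C9-N4 double bond.

So what is open? Where between the two ends does the transition state lie? How high does it stand? Where does each new bond reach the midpoint of its change? And what is the energy of the whole step?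

You need two conventions for the answers. For the energies, the level is B3LYP-D3(BJ)/def2-SVP in the gas phase and the energies are given in electronic energy, unless something else is named; a barrier is counted from the complex of the two partners. For the bonds, the bond orders are of Wiberg's kind, in the IAO basis.

Now walk along the path. Where is the transition state? The transition state lies at 37% of the stretch of the path in which the bonds change. Look at the two pairs of carbons that are to be joined, C9 with C5 and C2 with C1, in that structure: at 37% of the stretch of the path in which the bonds change the electronic energy at B3LYP-D3(BJ)/def2-SVP in the gas phase is 6.5 kcal/mol above the complex of the two partners, with C9-C5 at 2.45 Å (bond order 0.26), C2-C1 at 2.27 Å (0.33).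

How high is that? The climb comes out as a barrier of 6.5 kcal/mol in electronic energy above the complex of the two partners at B3LYP-D3(BJ)/def2-SVP in the gas phase. Beside it stands a barrier of 8.5 kcal/mol in electronic energy above the complex of the two partners at ωB97M-V/def2-TZVP//B3LYP-D3(BJ)/def2-SVP in the gas phase. Judged by how far the bond changes have come, the transition state is early.

In how many stages does the path run? The path runs in one stage.

Where on the stretch does each new bond reach the midpoint of its change? C9-C5 reaches half of its change at 57% of the stretch of the path in which the bonds change. For the other new bond, C2-C1 reaches half of its change at 48% of that stretch.

Now go on along the path and look again at the same two pairs of carbons: at 76% of the stretch of the path in which the bonds change the electronic energy at B3LYP-D3(BJ)/def2-SVP in the gas phase is 13.3 kcal/mol below the complex of the two partners, with C9-C5 at 2.07 Å (bond order 0.69), C2-C1 at 1.76 Å (0.85). The point at 76% of that stretch is not the path's end: its energy stands 28.3 kcal/mol above the minimum at the product end of the path. The calculation gives a reaction energy in electronic energy between the minima at the two ends of the path at B3LYP-D3(BJ)/def2-SVP in the gas phase that comes to -41.6 kcal/mol. This step's reaction energy is better taken from ωB97M-V/def2-TZVP, which on the same geometries gives -50.4 kcal/mol.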